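`C[C:3]([O:5][C@@H:6](c1ccoc1)[CH:2]=[CH2:4])=[CH2:9]>>C[C:3](=[O:5])[CH2:9][CH2:4]/[CH:2]=[CH:6]\c1ccoc1`

`C[C:3]([O:5][C@@H:6](c1ccco1)[CH:2]=[CH2:4])=[CH2:9]>>C[C:3](=[O:5])[CH2:9][CH2:4]/[CH:2]=[CH:6]\c1ccco1`

Taken from left to right as drawn, the one reaction is a Claisen-type [3,3]-sigmatropic rearrangement of an allyl vinyl or allyl aryl ether, sulfide or amine and so is the other.

The same six labelled atoms carry the change in the 3-furyl member and in the 2-furyl member: C3, O5, C6, C2, C4 and C9. On the left-hand side of each stands an ether in which O5 joins C3 and C6. C3 also bears a methyl group and is double-bonded to the methylene end C9, while C6 bears a hydrogen, the furyl ring and the alkene carbon C2, which is double-bonded to C4. On the right-hand side stands a methyl ketone with C3 as its carbonyl carbon, in an open chain of C3, C9, C4, C2 and C6. C9-C4 forms and O5-C6 breaks. C3-O5 rises to a double bond. C6-C2 rises to a double bond. C9-C3 drops to a single bond. C2-C4 drops to a single bond. The one group changed is the furyl ring. In the 3-furyl member, C6 is bonded to a ring carbon one atom removed from the ring oxygen; in the 2-furyl member, C6 is bonded to the ring carbon next to that oxygen. On both sides the group stands directly on C6, an atom whose bonds change.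

Which member has the lower, that is the more negative, reaction energy is said only for differences above 1.0 kcal/mol; reactants and products keep their gas-phase structures, and the solvent model is applied to these in a single-point calculation; only the medium changes; the reaction energies stay electronic and at B3LYP-D3(BJ)/def2-SVP; a reaction energy is, for both members, the difference between the reactant and the product, each at its lowest located minimum, left-hand side subtracted from right-hand side.

The 3-furyl member has a reaction energy of -24.4 kcal/mol in the gas phase, the 2-furyl member one of -27.0 kcal/mol; the two differ by 2.6 kcal/mol, with the 2-furyl member the lower.

The reaction energies in a conductor-like polarizable continuum model of toluene are -25.2 kcal/mol (the 3-furyl member) and -28.0 kcal/mol (the 2-furyl member), so that the 2-furyl member lies 2.8 kcal/mol lower.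

The difference, the 2-furyl member's reaction energy less the 3-furyl member's, is what a formal exchange would cost or give: the 2-furyl member's reaction forwards together with the 3-furyl member's backwards.

From the gas phase to the conductor-like model of toluene, -0.8 kcal/mol is the shift of the 3-furyl member's reaction energy and -1.0 kcal/mol that of the 2-furyl member's; the difference was -2.6 kcal/mol and becomes -2.8 kcal/mol: a change of 0.2 kcal/mol.

The count for this class covers 1,477 pairs built from 1,515 reactions: a reaction energy shifts by 0.6 kcal/mol in the median, a difference by 0.3 kcal/mol (sizes only); eight in ten differences change by 0.6 kcal/mol at most; a lower member is named in the gas phase in 1,083 pairs; in the conductor-like model of toluene that member stays lower in 1,015, gives way in none, and the call is too close in 68; this pair was itself counted.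

Looking ahead to the next pair of this class, the difference in the gas phase serves as the estimate in the conductor-like model of toluene, to within 0.6 kcal/mol eight times out of ten; the lower member stays the lower in 1,015 of 1,083 pairs that can be ranked; one reaction energy alone shifts by 0.6 kcal/mol in the median, at least double the 0.3 kcal/mol of a difference; what is measured is the change of medium, not the error of the continuum model.

This pair's own difference changes by 0.2 kcal/mol between the two settings, within the rule's 0.6 kcal/mol; the ranking is the same both times: the 2-furyl member lies lower in the gas phase and in the conductor-like model of toluene.

How often such an estimate holds was counted on some computed cases of the class; for further cases it may hold less often.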